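We begin with the frontier orbitals of the two molecules on the board, where partner A is `Cl[Si:6]Cl`, which bears Si6, and partner B is `[SiH3:9]C1CC1`, which bears H9 and Si9. The level is B3LYP-D3(BJ)/def2-SVP in the gas phase, the energies are given in electronic energy and a barrier is counted from the separated molecules, unless something else is named. Partner A brings the HOMO of partner A at -7.5 eV and the LUMO of partner A at -3.0 eV. Partner B brings the HOMO of partner B at -8.0 eV and the LUMO of partner B at 1.1 eV. Which pairing of a filled orbital with an empty one lies closer in energy? The gap from the HOMO of partner B to the LUMO of partner A, 5.1 eV, is smaller than the gap from the HOMO of partner A to the LUMO of partner B, 8.6 eV.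

Now we draw the whole step: `Cl[Si:6]Cl.C1CC1[SiH3:9]>>Cl[SiH:6](Cl)[SiH2:9]C1CC1`. The step drawn here, read from left to right, is an insertion of a silylene into the Si-H bond of a hydrosilane. The silylene in this step bears two chlorine atoms on its silicon.

Let us read the labels with care. Partner B holds a three-membered carbon ring. That ring stands on Si9, which also carries H9 and two further hydrogens. On the other side, Si6 carries its two chlorine atoms and nothing else. Si6-Si9 forms, Si6-H9 forms and Si9-H9 breaks. H9 ends up on Si6, and the two silicon atoms end up joined to each other. So we have some questions for the board. How many stages does the path have? How far has each of the three bonds come at the transition state? How high is the barrier, and what does each partner pay on the way there?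

The path has a single stage, with a single imaginary frequency of 369i cm-1 at the saddle point. The optimised saddle point shows lengths of 2.42 Å for Si6-Si9 and 1.70 Å for Si6-H9 and 1.75 Å for Si9-H9 at the transition state. For scale, we put beside these Si9-H9 measuring 1.53 Å at the reactant end of the path. On the other side of the path we have Si6-H9 measuring 1.49 Å at the product end of the path and Si6-Si9 measuring 2.34 Å.

Lengths alone leave the progress of each bond open, so we turn to bond orders. Bond orders are Wiberg bond orders in the IAO basis. Si6-Si9 has made 64% of its change in bond order at the transition state. For the migrating hydrogen, Si6-H9 has made 59% of its change in bond order, and Si9-H9 has made 57% of its change in bond order. Comparing those two bonds, Si6-H9 and Si9-H9 are about equally far along at the transition state. Where does this place the saddle point on the path? On average the three forming and breaking bonds stand at 60% of their change in bond order at the transition state, and the transition state is late.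

Now for the height of the climb. The calculation finds a barrier of 15.6 kcal/mol at B3LYP-D3(BJ)/def2-SVP in the gas phase, in electronic energy, above the separated molecules. What does it cost to bend each partner into shape? The electronic distortion energy of partner A at B3LYP-D3(BJ)/def2-SVP in the gas phase, 0.7 kcal/mol, is smaller than that of partner B, 26.9 kcal/mol. And what do the two bent partners gain from each other? Here we meet an electronic interaction energy of -12.0 kcal/mol between the two distorted partners at the transition state at B3LYP-D3(BJ)/def2-SVP in the gas phase.

Where does the step end? Across the whole step, we arrive at a -34.5 kcal/mol reaction energy at B3LYP-D3(BJ)/def2-SVP in the gas phase, in electronic energy, between the separate, relaxed molecules of the two sides.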